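`C[Si](C)(C)O[C:3]1=[CH:4][C@@H:8](C)[S:7](=O)(=O)[CH2:9]1>>C[Si](C)(C)O[C:3](/[CH:4]=[CH:8]/C)=[CH2:9].O=[S:7]=O`

`C[C@H:8]1[CH:4]=[C:3](OC(F)(F)F)[CH2:9][S:7]1(=O)=O>>C/[CH:8]=[CH:4]/[C:3](OC(F)(F)F)=[CH2:9].O=[S:7]=O`

As drawn, from left to right, either reaction is a cheletropic loss of sulfur dioxide from a 3-sulfolene to a diene.

The change from one reaction to the other is the group on C3: the trimethylsiloxy member carries a trimethylsiloxy group there, the trifluoromethoxy member a trifluoromethoxy group, and in each case an oxygen atom joins the group to the ring. Each reactant is a five-membered ring with one sulfur atom in it, and that sulfur carries two oxygens. Walk round the ring from the group. C3 is double-bonded to C4, C4 is joined to C8, and C8 carries a methyl group and is joined to S7. S7 is joined to the methylene carbon C9, which closes the ring back to C3.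

For both members, the bench chemist's bookkeeping runs the same way. C8-S7 breaks and C9-S7 breaks, and no new atom-to-atom connection is made. C4-C3 drops to a single bond, while C8-C4 and C3-C9 each rise to a double bond. C3 has no bond to S7, but it sits next to C9, which does, and the changed group stands on it. The products are sulfur dioxide, which carries S7 and its two oxygens, and an open-chain diene running C9, C3, C4, C8. That diene keeps the changed group on C3 and the methyl group on C8, drawn trans to C3 across C8-C4.

A barrier means, for both members, the height above the reactant at its lowest located minimum; the energies at both levels rest on the geometries optimised at B3LYP-D3(BJ)/def2-SVP; every barrier below is an electronic energy in the gas phase; a gap is called only where it is larger than 1.0 kcal/mol.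

The trimethylsiloxy member's barrier stands at 15.4 kcal/mol and the trifluoromethoxy member's at 17.9 kcal/mol at B3LYP/def2-SVP; the trimethylsiloxy member's is the lower by 2.5 kcal/mol.

At B3LYP-D3(BJ)/def2-SVP the calculation gives 15.1 kcal/mol for the trimethylsiloxy member and 18.8 kcal/mol for the trifluoromethoxy member, a gap of 3.7 kcal/mol with the trimethylsiloxy member as the lower.

The trimethylsiloxy member's barrier moves by -0.3 kcal/mol from B3LYP/def2-SVP to B3LYP-D3(BJ)/def2-SVP, the trifluoromethoxy member's by +0.9 kcal/mol; the gap between the two, counted as the trifluoromethoxy member's barrier less the trimethylsiloxy member's, changes from +2.5 kcal/mol to +3.7 kcal/mol, by 1.2 kcal/mol.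

Over 438 counted pairs, made of 294 reactions of this class, the same change of level moves a barrier by 0.6 kcal/mol in the median and a pair's gap by 0.5 kcal/mol, sizes without sign; eight of ten gaps move by 1.1 kcal/mol or less; 287 of the pairs have a gap that is called at B3LYP/def2-SVP: at B3LYP-D3(BJ)/def2-SVP the order is kept in 233 of these, turned round in none and too close to call in 54; the count takes in this pair too.

When a further pair of the class is taken up, what the gap is at B3LYP/def2-SVP serves as the estimate at B3LYP-D3(BJ)/def2-SVP, and eight of ten stay within 1.1 kcal/mol of that; a single barrier moves further, though by less than twice as much: 0.6 kcal/mol in the median against 0.5 kcal/mol; these numbers are on the change of level alone, not on how true either level is.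

With 1.2 kcal/mol, the move of this pair's gap lies beyond the allowance of 1.1 kcal/mol; the order of the two holds, with the trimethylsiloxy member the lower at B3LYP/def2-SVP as at B3LYP-D3(BJ)/def2-SVP.

How often such an estimate holds was counted on some computed cases of the class; for further cases it may hold less often.

Outside that comparison, on the same geometries, the more reliable ωB97M-V/def2-TZVP gives barriers of 29.4 kcal/mol for the trimethylsiloxy member and 32.3 kcal/mol for the trifluoromethoxy member.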